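`Clc1c[c:1]([Br:2])cnc1-c1ccc(N2CCCCCC2)nc1.[Cu:4]<-1(<-[n]2ccccc2-c2[n]1cccc2)[N:3]1C(=O)CCC1`

The bipyridine stays on copper through both of its nitrogens, the pyrrolidinone ring stays on through N3, and the pyridine carrying the seven-membered saturated amine ring comes through untouched. Here is the step, a bipyridine copper pyrrolidinone complex meeting an aryl bromide: `Clc1c[c:1]([Br:2])cnc1-c1ccc(N2CCCCCC2)nc1.[Cu:4]<-1(<-[n]2ccccc2-c2[n]1cccc2)[N:3]1C(=O)CCC1>>[Cu:4]<-1([c:1]2cnc(c(Cl)c2)-c2cnc(cc2)N2CCCCCC2)(<-[n]2c(cccc2)-c2[n]1cccc2)([N:3]1CCCC1=O)[Br:2]`. The change drawn is an oxidative addition of an aryl halide to a neutral copper complex. What changes? In the drawing Cu4-C1 and Cu4-Br2 form, and C1-Br2 breaks. Behind the coordinates and energies stands OrbMol v2 (a neural network potential). And what sits on the metal? At the start Cu4 carries bipyridine and a deprotonated pyrrolidinone. The two drawn molecules lie together as one complex at the start. The aryl halide is not yet bound to Cu4 at the start, and its approach is part of the climb. All three points were calculated as singlets.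

The forecaster had the drawing, the kind of step, the method and a note on the starting form, and no number. The forecaster judged the copper an electron-rich centre held by the neutral bipyridine and the strongly donating N3, yet it reasoned that the bipyridine gave little push and that the pair for the insertion had to come from tightly held d electrons, which made the step costly. It expected only moderate help from the aryl partner: the chlorine and the second heteroaryl group lowered the carbon-bromine antibonding orbital, but C1 stood meta to the ring nitrogen. It pictured a three-centred saddle point reached from a loosely associated minimum. It judged the crowded end uphill, with the strong Cu4-C1 bond and the donation from N3 paying back part of the cost. From that uphill course it reasoned that the saddle point came late, with Cu4-C1 almost formed and C1-Br2 stretched well beyond its normal length.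

What did the calculation find? Take the geometry first. C1-Br2 is 1.89 Å at the start, 2.25 Å in the transition structure and 2.91 Å at the end. Cu4-C1 goes from 2.04 Å in the transition structure to 1.89 Å at the end. At the transition state Cu4-Br2 is 2.37 Å, at the end 2.30 Å. The angle C1-Cu4-Br2 is 61° at the saddle point and 87° at the end. Cu4-N3 is 1.96 Å in the transition structure and 1.88 Å at the end. At the saddle point the angle N3-Cu4-C1 is 93°, at the end 85°. OrbMol v2 aims to copy ωB97M-V/def2-TZVPD; a small network trained at this level on similar steps corrected the electronic energies. What do the energies say? Barriers are counted from the first minimum, as gas-phase electronic energy, unless said otherwise. The step costs a 27.4 kcal/mol barrier in electronic energy. The start is one located arrangement of the partners, in one conformer, which need not be the lowest. Counted from the start, the final form is 18.8 kcal/mol higher in electronic energy. The end sits behind a barrier that comes to 8.6 kcal/mol in electronic energy for the way back. The thermal terms were taken from the uncorrected potential. With those terms added, you get an activation barrier of 26.6 kcal/mol in free energy (298 K, one atmosphere, Grimme's treatment of low modes). In free energy at 298 K the end lies at 17.6 kcal/mol against the start.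

How did the forecast do? On the barrier in electronic energy the forecaster named 27.0 kcal/mol, which is 0.4 kcal/mol too low. The forecast of 11.0 kcal/mol for end minus start in electronic energy ended up 7.8 kcal/mol too low. The guess for Cu4-C1 in the transition structure, 2.00 Å, was 0.04 Å too short. For C1-Br2 in the transition state the guess, 2.25 Å, equals what was computed. Copper holds one nitrogen of the chelating ligand only loosely at the end of this step.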